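`CC(=O)N/[CH:1]=[CH:6]\[O:5][CH2:8][CH:9]=[CH2:3]`

How high is the barrier of this rearrangement, and how far does it differ from one surrounding to another?

Start with the drawing. C1 carries the acetamido group through its nitrogen, and a double bond joins C1 to C6. C6 carries a hydrogen and the ether oxygen O5, and as drawn O5 and that nitrogen stand cis across the double bond. The other neighbour of O5 is C8, the methylene end of an allyl group. C8 is bonded to C9, and a double bond joins C9 to C3, the terminal methylene. Counted along the chain, C1, C6, O5, C8, C9 and C3 make six atoms, with a carbon-carbon double bond at each end and the carbon-oxygen bond to the allyl group in the middle.

Now put both sides next to each other: `CC(=O)N/[CH:1]=[CH:6]\[O:5][CH2:8][CH:9]=[CH2:3]>>CC(=O)N[C@@H:1]([CH2:3][CH:9]=[CH2:8])[CH:6]=[O:5]`. Read the right-hand side against the left. C3 is now bonded to C1, and O5 has parted from C8. C6 has become an aldehyde carbon. C8 is now the terminal methylene, with C9 between it and C3, so the allyl group is attached through the end opposite to the one that held the oxygen. C1 carries a hydrogen, the nitrogen, C3 and C6, four different groups, and the product is drawn with one configuration at that centre. The calculation locates the saddle point of this step with the reacting atoms in a ring of six atoms, a chair.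

Energies are electronic, at B3LYP-D3(BJ)/def2-SVP; the barrier is counted from the minimum at the reactant end of the path; each number in a solvent rests on single points at the gas-phase geometries and is set against the gas phase; 0.5 kcal/mol or less counts as about the same.

For this chair saddle point the calculation finds a barrier of 22.2 kcal/mol in the gas phase.

C1 and C3 are the two atoms that the new bond joins.

In acetonitrile the conductor-like model lowers the barrier by 0.2 kcal/mol and SMD leaves it unchanged to the tenth of a kcal/mol: both count as about the same as in the gas phase.

In toluene the conductor-like model lowers the barrier by 0.1 kcal/mol and SMD leaves it unchanged to the tenth of a kcal/mol: both count as about the same as in the gas phase.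

Acetonitrile and toluene leave the barrier about where the other does, 0.1 kcal/mol apart, both in the conductor-like model.

O5 is the atom that ends up as the aldehyde oxygen.

By charge is meant the IAO charge.

The labelled atoms as drawn are C1, C6, O5, C8, C9 and C3: C1-C3 forms, O5-C8 breaks, C6-O5 rises to a double bond, C8-C9 rises to a double bond, C1-C6 drops to a single bond and C9-C3 drops to a single bond.

Signs aside, the labelled atoms bear 0.24 e more charge at the transition state than at the reactant end of the path.

Take 100 steps computed alike whose labelled atoms bear over 0.10 e more charge, signs aside, at the transition state: acetonitrile in the conductor-like model lowers the barrier in 64 of them, leaves it about the same in 20 and raises it in 16; this step is among the 20 with about the same barrier; in SMD acetonitrile leaves this step's barrier about the same.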